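Only structures lay before the forecaster, along with the list of bonds that change, the level and the medium; no number of the calculation reached it. The drawn step is `C/[N:3]=[C:2](\CC#N)[O:8][C:9](C)=O>>C[N:3]([C:2](CC#N)=[O:8])[C:9](C)=O`. The step drawn here, read from left to right, is a Mumm rearrangement.

What do the two sides show? On the left, C2 carries a cyanomethyl group and is double-bonded to N3 and single-bonded to O8. N3 carries a methyl group, and O8 carries the acetyl group through its carbonyl carbon C9. On the right, C9 is attached to N3, and O8 is a carbonyl oxygen on C2, so one nitrogen now bears both carbonyl groups. N3-C9 forms and O8-C9 breaks. C2-O8 rises to a double bond and C2-N3 drops to a single bond.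

How high should the climb be? The forecaster pictured C9 passing from O8 to N3 through a cyclic arrangement of N3, C2, O8 and C9. It reasoned that C9 would become roughly tetrahedral on the way. It judged such a cyclic arrangement to be costly. The forecaster argued that the cyanomethyl group on C2 should make N3 a weaker nucleophile and raise the barrier somewhat, while it expected the acetyl carbonyl to help as a good electrophile. The forecaster weighed these effects and guessed one figure for the barrier.

What should the transition state look like? The forecaster expected both partial bonds to be long around that tetrahedral-like carbon. It reasoned that the step should be clearly downhill, and it concluded that N3-C9 should still be somewhat longer than O8-C9. The forecaster assumed that O8-C9 would already be stretched well beyond its normal length, and it judged that the transition state would be central. It guessed one distance for each of the two bonds.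

How high is the climb in the calculation? Energies are given in electronic energy with zero-point energy at ωB97M-V/def2-TZVP//B3LYP-D3(BJ)/def2-SVP in the gas phase, unless something else is named, and a barrier is counted from the reactant at its lowest located minimum. The barrier in electronic energy with zero-point energy above the reactant at its lowest located minimum in the gas phase, always with the saddle point and the minima on both sides as optimised at B3LYP-D3(BJ)/def2-SVP, comes to 18.5 kcal/mol at B3LYP-D3(BJ)/def2-SVP, 18.0 kcal/mol at PBE0-D3(BJ)/def2-TZVP, 19.5 kcal/mol at ωB97X-D/6-311+G(d,p), 20.1 kcal/mol at ωB97X-D/def2-TZVP and 20.5 kcal/mol at ωB97M-V/def2-TZVP. The blind forecast of 30.0 kcal/mol for the barrier in electronic energy with zero-point energy above the reactant at its lowest located minimum at ωB97M-V/def2-TZVP//B3LYP-D3(BJ)/def2-SVP in the gas phase lies 9.5 kcal/mol over the calculated value.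

How do the two ends of the step compare? The calculation places a reaction energy of -15.2 kcal/mol in electronic energy with zero-point energy between the separate, relaxed molecules of the two sides at ωB97M-V/def2-TZVP//B3LYP-D3(BJ)/def2-SVP in the gas phase.

What does a surrounding medium do to the climb? Turning to acetonitrile, going from the gas phase to a conductor-like polarizable continuum model of acetonitrile at B3LYP-D3(BJ)/def2-SVP, in electronic energy, moves the barrier, counted from the reactant at its lowest located minimum, by 0.5 kcal/mol, which counts as about the same. For the same model of a second solvent, going from the gas phase to a conductor-like polarizable continuum model of toluene at B3LYP-D3(BJ)/def2-SVP, in electronic energy, moves the barrier, counted from the reactant at its lowest located minimum, by 0.2 kcal/mol, which counts as about the same. Going from the gas phase to the SMD (solvation model based on density) continuum model of toluene at B3LYP-D3(BJ)/def2-SVP, in electronic energy, lowers the barrier, counted from the reactant at its lowest located minimum, by 1.5 kcal/mol.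

Where do the two partial bonds stand? The oxygen side starts from O8-C9 measuring 1.40 Å at the reactant end of the path. The optimised structure of the transition state has O8-C9 measuring 1.79 Å at the transition state. The forecast of 1.85 Å for O8-C9 is 0.06 Å longer than the calculated value and counts as a hit. On the nitrogen side, the same structure has N3-C9 measuring 1.94 Å. The forecast of 1.90 Å for N3-C9 is 0.04 Å shorter than the calculated value and counts as a hit. Then comes N3-C9 measuring 1.43 Å at the product end of the path.

What happens to the charges on the three atoms around the moving acetyl carbon? By bond order is meant the Wiberg bond order in the IAO basis, by charge the IAO charge, at B3LYP-D3(BJ)/def2-SVP. At O8 the path runs from -0.33 e on O8 at the reactant end of the path to -0.44 e on O8 at the transition state. At N3 it runs from -0.31 e on N3 at the reactant end of the path to -0.29 e on N3 at the transition state. At C9 it runs from 0.54 e on C9 at the reactant end of the path to 0.51 e on C9 at the transition state.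

How far have the bonds come at the transition state? The two bonds that are drawn as forming and breaking show N3-C9 with a bond order of 0.39 and O8-C9 with a bond order of 0.45. The two bonds at C2 show C2-O8 with a bond order of 1.30 and C2-N3 with a bond order of 1.59. Expressed as progress, N3-C9 stands at 37% of its change in bond order, and O8-C9 stands at 53% of its change in bond order. On average the two forming and breaking bonds stand at 45% of their change in bond order. The calculation assigns the structure a synchronicity of 0.82 at the transition state. The blind forecast that the transition state would be central holds: this is a central transition state.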